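Let us read the groups around the reacting atoms on the board: `COc1ccc([C:9]#[C:8][CH2:5][O:7][S@:4](C)=O)cc1>>COc1ccc([C:9](=[C:8]=[CH2:5])[S@@:4](C)(=O)=[O:7])cc1`. C9 carries the para-methoxyphenyl ring and is joined by the triple bond to C8. C8 is bonded to the methylene carbon C5, and C5 carries O7. O7 is bonded to S4, which also holds a methyl group and a doubly bound oxygen. In the product S4 is bonded to C9, so C9-S4 forms, and C5-O7 breaks. We also see C8-C5 rise to a double bond and O7-S4 rise to a double bond, while the triple bond C9-C8 becomes a double bond.

The step drawn here, read from left to right, is a [2,3] rearrangement of a propargyl sulfinate to an allenyl sulfone.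

At the transition state the reacting atoms form a ring of five atoms: S4, O7, C5, C8 and C9. From the structures alone, one would expect this ring to suit a propargylic chain. The forecaster reasoned that such a shift should be cheap in entropy. It reasoned that the alkyne would have to bend for C9 to approach sulfur. The forecaster thought the electron-rich ring on C9 would stabilise the charge developing there. It expected a barrier lower than for a thermal pericyclic step lacking polar assistance.

The forecaster expected the reaction to run downhill. The forecaster reasoned that a second sulfur-oxygen double bond would be very stabilising. It argued that a carbon-sulfur bond would replace a relatively weak carbon-oxygen ester bond. An allene should cost something against an alkyne, and aryl conjugation on C9 should partly repay it.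

Now we need an energy. Barriers are counted from the reactant at its lowest located minimum; unless something else is named they are given in electronic energy, in the gas phase, at ωB97M-V/def2-TZVP//B3LYP-D3(BJ)/def2-SVP. For this saddle point the calculation finds a barrier of 34.9 kcal/mol in electronic energy above the reactant at its lowest located minimum at ωB97M-V/def2-TZVP//B3LYP-D3(BJ)/def2-SVP in the gas phase. On the height of this climb, the blind forecast of 26.0 kcal/mol for the barrier in electronic energy above the reactant at its lowest located minimum at ωB97M-V/def2-TZVP//B3LYP-D3(BJ)/def2-SVP in the gas phase came out 8.9 kcal/mol too low.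

We keep the same geometries and turn to other levels. The barrier in electronic energy above the reactant at its lowest located minimum in the gas phase, always with the saddle point and the minima on both sides as optimised at B3LYP-D3(BJ)/def2-SVP, comes to 34.4 kcal/mol at B3LYP-D3(BJ)/def2-SVP, 31.7 kcal/mol at B3LYP-D3(BJ)/6-31G(d), 29.5 kcal/mol at PBE0-D3(BJ)/def2-TZVP, 40.8 kcal/mol at ωB97X-D/def2-SVP and 34.9 kcal/mol at ωB97M-V/def2-TZVP. Let us take the shifts one at a time. To begin, we keep the functional and swap the basis set. Set against B3LYP-D3(BJ)/def2-SVP, B3LYP-D3(BJ)/6-31G(d)//B3LYP-D3(BJ)/def2-SVP lowers the barrier, counted from the reactant at its lowest located minimum, by 2.7 kcal/mol, both in electronic energy in the gas phase. Next we swap both. Set against B3LYP-D3(BJ)/def2-SVP, PBE0-D3(BJ)/def2-TZVP//B3LYP-D3(BJ)/def2-SVP lowers the barrier, counted from the reactant at its lowest located minimum, by 4.9 kcal/mol, both in electronic energy in the gas phase. Then we swap the functional alone. Set against B3LYP-D3(BJ)/def2-SVP, ωB97X-D/def2-SVP//B3LYP-D3(BJ)/def2-SVP raises the barrier, counted from the reactant at its lowest located minimum, by 6.4 kcal/mol, both in electronic energy in the gas phase.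

Where does the step lead? The path closes with a reaction energy in electronic energy between the minima at the two ends of the path at ωB97M-V/def2-TZVP//B3LYP-D3(BJ)/def2-SVP in the gas phase that comes to -13.1 kcal/mol. The step also carries a reaction energy in electronic energy between the minima at the two ends of the path at B3LYP-D3(BJ)/def2-SVP in the gas phase that comes to 0.1 kcal/mol. The two sides show a reaction energy in electronic energy between the separate, relaxed molecules of the two sides at ωB97M-V/def2-TZVP//B3LYP-D3(BJ)/def2-SVP in the gas phase that comes to -10.7 kcal/mol. The blind forecast of -25.0 kcal/mol for the reaction energy in electronic energy between the separate, relaxed molecules of the two sides at ωB97M-V/def2-TZVP//B3LYP-D3(BJ)/def2-SVP in the gas phase came out 14.3 kcal/mol too low.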